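In `Fc1ccc(/[CH:8]=[S+:2]/[O-:7])cc1.CS[CH:9]=[CH2:6]>>CS[C@@H:9]1[O:7][S:2][C@@H:8](c2ccc(F)cc2)[CH2:6]1`, a para-fluorophenyl ring sits on C8 of the sulfine, and a methylthio group sits on C9 of the alkene. The step drawn here, read from left to right, is a 1,3-dipolar cycloaddition of a sulfine (a thiocarbonyl oxide) to an alkene. The sulfine `Fc1ccc(/[CH:8]=[S+:2]/[O-:7])cc1` is a chain of three atoms: C8, S2 and O7. C8 carries the aryl ring and one hydrogen and is joined to S2 by a double bond. S2 bears a formal positive charge and O7, at the end of the chain, a formal negative charge, with a single bond drawn between them. The alkene `CS[CH:9]=[CH2:6]` is methyl vinyl sulfide. C6 is its methylene end, with two hydrogens, and C9 carries one hydrogen and the methylthio group, whose sulfur atom has no label and stands outside the bond changes. The ends of the chain meet the two alkene carbons: C8 bonds to the methylene end, so C8-C6 forms, and O7 bonds to the carbon that bears the methylthio group, so O7-C9 forms. In the same step, C8-S2 drops to a single bond and C6-C9 drops to a single bond. The drawing joins S2 and O7 by a single bond on both sides of the arrow. The product `CS[C@@H:9]1[O:7][S:2][C@@H:8](c2ccc(F)cc2)[CH2:6]1` holds a new five-membered ring of O7, S2, C8, C6 and C9, in which S2 and O7 are neutral. C8 now bears the aryl ring, one hydrogen, S2 and C6, and C9 bears the methylthio group, one hydrogen, O7 and C6. Both C8 and C9 are drawn as stereocentres. Geometries from B3LYP-D3(BJ)/def2-SVP; on them electronic energies in the gas phase, barriers from the complex of the two partners. This step's numbers are for its exo transition state. Counted from the separated molecules this step's barrier at B3LYP-D3(BJ)/def2-SVP is 1.8 kcal/mol: the two first bind to a complex 12.0 kcal/mol below them, and it is from that complex that the climb to the saddle point starts; so the barriers here count from it. The depth of the complex is no sharp number here: in a double-zeta basis close partners borrow each other's basis functions, and that lowers both the complex and the transition state by a few kcal/mol against the separated molecules. 13.8 kcal/mol at B3LYP-D3(BJ)/def2-SVP, 17.0 kcal/mol at B3LYP-D3(BJ)/def2-TZVP: this step's barrier moves by +3.2 kcal/mol between the two. Of its class 450 steps are computed alike: for them that move has a median of +5.7 kcal/mol, and eight of ten lie between +4.5 kcal/mol and +6.9 kcal/mol: this step lies under the lower end of that span. What to allow for on a next step of this class computed alike: 1.2 kcal/mol around the barrier at B3LYP-D3(BJ)/def2-SVP with the class's median added, as in eight of ten or more of these steps. This step's own sum, 19.5 kcal/mol, misses its barrier at B3LYP-D3(BJ)/def2-TZVP by 2.5 kcal/mol: more than the allowance; with nothing added the two barriers lie 3.2 kcal/mol apart; this step is itself among the 450 steps counted.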